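A: The step as drawn is `CCOC(=O)[C@:9]1(CC)[CH2:1][C:6](=O)[O:5]1>>CCOC(=O)[C:9](CC)=[CH2:1].O=[C:6]=[O:5]`.

B: Which groups sit on the reacting atoms?

A: C9 is a quaternary ring carbon. It carries an ethyl group and an ethyl ester group, and it is bonded to the ring oxygen O5 and to the ring methylene C1.

B: And the other side of the ring?

A: C1 bears two hydrogens and is bonded to C6. C6 is the ring carbonyl carbon, with its carbonyl oxygen outside the ring and its single bond to O5 inside it.

B: How large is the ring as drawn?

A: It has four members, three carbons and one oxygen, and the molecule is a beta-lactone.

B: Which bonds have to go to reach the products?

A: Two ring bonds break, C1-C6 and C9-O5, and these are opposite edges of the ring. The other two ring bonds, C1-C9 and O5-C6, each rise to a double bond.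

B: Where does each atom end up?

A: O5 and C6 leave with the carbonyl oxygen as carbon dioxide, `O=C=O`. C9 and C1 stay in the alkene `[CH2:1]=[C:9](CC)C(=O)OCC`, where C1 is a methylene end.

B: Does the ester group on C9 change any of its bonds?

A: Its bonds are the same on both sides as drawn, and so are those of the ethyl group. Both groups still sit on C9 in the alkene, which now has a double bond to C1.

B: Does a hydrogen shift anywhere?

A: C1 has two hydrogens on both sides, and no hydrogen moves from one atom to another as drawn. One molecule simply comes apart into two, and neither product has a ring.

B: How high is the barrier to this fragmentation?

A: Each number in a solvent rests on single points at the gas-phase geometries, in electronic energy at B3LYP-D3(BJ)/def2-SVP, and is set against the gas phase; the barrier is counted from the minimum at the reactant end of the path; up to 0.5 kcal/mol counts as about the same. The calculation finds for this step a barrier of 33.8 kcal/mol in the gas phase.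

B: The conductor-like model lowers the barrier by 1.8 kcal/mol in acetonitrile and lowers it by 0.9 kcal/mol in toluene.

A: SMD lowers the barrier by 1.8 kcal/mol in acetonitrile and lowers it by 0.9 kcal/mol in toluene.

B: Which of the two continuum models is used, the conductor-like one or SMD, moves the barrier by no more than 0.5 kcal/mol for either solvent.

A: The charges are IAO charges. The labelled atoms are the ring methylene C1, the ring carbonyl carbon C6, the ring oxygen O5 and the ring carbon C9 with its ethyl and ester groups, and at them C1-C6 and C9-O5 break while C1-C9 and O5-C6 each rise to a double bond. Signs aside, the labelled atoms bear 0.26 e more charge at the transition state than at the reactant end of the path. Of every 100 steps computed alike whose labelled atoms bear over 0.10 e more charge, signs aside, at the transition state, acetonitrile in the conductor-like model lowers the barrier in 64, leaves it about the same in 20 and raises it in 16: this step is one of the 64 with the lower barrier; in SMD acetonitrile lowers this step's barrier.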